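`CCC(=O)[C@H:9]([C:7]#[CH:2])[O:5][S:8]C`

The job here comes down to two bonds, C2-S8 and C9-O5, in `CCC(=O)[C@H:9]([C:7]#[CH:2])[O:5][S:8]C>>CCC(=O)[CH:9]=[C:7]=[CH:2][S@:8](C)=[O:5]`. The starting material is an ethyl ketone. The carbon next to its carbonyl group, C9, carries one hydrogen, an alkyne and O5. The alkyne runs from C7, on C9, out to C2, a terminal carbon with one hydrogen. O5 is joined to S8, and S8 bears a methyl group. In the reaction S8 reaches over to the end of the alkyne: C2-S8 forms and C9-O5 breaks. At the transition state C2, C7, C9, O5 and S8 make a ring of five atoms. That transition state is s-cis: the oxygen of the carbonyl group on C9 stands on the same side of its bond to C9 as the forming double bond C7-C9. In the product C7-C9 rises to a double bond, C2-C7 drops to a double bond and O5-S8 rises to a double bond. C2, C7 and C9 now make an allene, and S8 carries O5, C2 and its methyl group.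

Of this reaction's class 35 reactions are computed by us and summarised on a card (the numbers of one class's reactions, counted together); each is, as drawn, a [2,3]-sigmatropic rearrangement of a propargylic sulfenate to an allenyl sulfoxide; these reactions all start from a propargylic methanesulfenate with a group on the alkyne's end carbon or the carbon that bears oxygen, or a propargylic sulfenate with a group on the alkyne's end carbon and a CH2 group on sulfur. At ωB97M-V/def2-TZVP//B3LYP-D3(BJ)/def2-SVP in the gas phase, all energies are electronic; a barrier counts from the minimum at the reactant end of the path. Half of the card's barriers lie under 22.0 kcal/mol, half over it; the middle eight tenths reach from 15.6 kcal/mol to 23.9 kcal/mol. As an estimate for a member left out, the median of the others has a mean absolute error of 1.9 kcal/mol; for 74% of the members it lies within two kcal/mol. For this reaction, left out of the count, the card says 22.1 kcal/mol. The calculation on this reaction itself puts the barrier at 19.7 kcal/mol. Of the card's barriers eight in ten fill a range, and this one lies inside it. Estimate and calculation lie 2.4 kcal/mol apart, the estimate too high; on the mean the card errs by 1.9 kcal/mol, so this miss is the larger. At the saddle point, C2-S8: between 2.08 Å and 2.57 Å in eight of ten of the card's reactions, 2.31 Å by the card's estimate, 2.61 Å in the calculation; C9-O5: between 1.77 Å and 1.97 Å in eight of ten of the card's reactions, 1.92 Å by the card's estimate, 1.93 Å in the calculation.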